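`COC(=O)[CH:7]=[N+:6]=[N-:5].C[C:2]([N+](=O)[O-])=[CH2:9]`

Ring of atoms to keep in view: at the saddle point the reacting atoms make a ring of five, running C7, N6, N5, C2, C9 and back to C7, and the ester's carbonyl group is s-trans to the reacting C7-N6 double bond. The step as drawn: `COC(=O)[CH:7]=[N+:6]=[N-:5].C[C:2]([N+](=O)[O-])=[CH2:9]>>COC(=O)[C@@H:7]1[N:6]=[N:5][C@@:2](C)([N+](=O)[O-])[CH2:9]1`. On the left stand methyl diazoacetate, `COC(=O)C=[N+]=[N-]`, and an alkene bearing a nitro group, `C=C(C)[N+](=O)[O-]`; on the right stands the ring product, `COC(=O)[C@H]1C[C@](C)([N+](=O)[O-])N=N1`.

The step drawn here, read from left to right, is a 1,3-dipolar cycloaddition of a diazo compound to an alkene.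

Now the atoms one by one, starting with the diazo partner. C7 is the diazo carbon. It bears one hydrogen and the methyl ester group, joined through the ester's carbonyl carbon. N6 is the central nitrogen, with the formal plus charge, and N5 is the terminal nitrogen, with the formal minus charge.

On the alkene, the two ends are quite different as drawn. C9 is a bare methylene end with two hydrogens and no other group. C2 is the substituted end: it bears a methyl group and a nitro group, the latter attached through its nitrogen.

Two bonds form: C7-C9 and N5-C2. So the ester-bearing carbon of the diazo partner pairs with the methylene end, and the terminal nitrogen pairs with the carbon that bears methyl and nitro. C7-N6 drops to a single bond, and C9-C2 drops to a single bond. No bond breaks as drawn.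

Reading the product off its drawing: it is a five-membered ring of three carbons and two nitrogens, with the two nitrogens adjacent and doubly bonded to each other. C7 keeps its hydrogen and ester group and is now bonded to N6 and C9. C9 is the ring methylene between C7 and C2. C2 is bonded to N5 and C9 and still bears the methyl and nitro groups, so it carries no hydrogen. The formal charges on N5 and N6 are gone, and the only formal charges left in the product sit within the nitro group. Both C7 and C2 are drawn as stereocentres.

What to ask next: how far have C7-C9 and N5-C2 come at the saddle point, and where does this step stand among its like?

At B3LYP-D3(BJ)/def2-SVP in the gas phase: electronic energies, counted from the complex of the two partners; a bond's progress is the share made of its change in Wiberg bond order between the path's two ends. 16.5 kcal/mol up to the saddle point, -18.8 kcal/mol from end to end of the path. The saddle point has C7-C9 at 2.11 Å (bond order 0.42) and N5-C2 at 2.33 Å (bond order 0.25). There the two forming bonds have come 34% of their way on the mean; in its class, 657 steps computed alike, the median is 34% and eight of ten lie between 27% and 39%: this step lies inside that span. Cut in two at their median reaction energy, -23.3 kcal/mol, these steps part so: the more downhill half has its saddle points at a median of 32%, the other half at 37%: in this class the bonds have come less far at the saddle points of the more downhill steps; this step is of the less downhill half. Three classes computed alike, in the order of their median reaction energies, each with that median and with the median of how far the bonds have come at its saddle points: a 1,3-dipolar cycloaddition of a nitrile sulfide to an alkene, 410 steps: -33.6 kcal/mol, 27%; this step's class, 657 steps: -23.3 kcal/mol, 34%; a retro-hetero-Diels-Alder loss of carbon dioxide from a 3,6-dihydro-2-pyranone to a diene, 409 steps: -0.4 kcal/mol, 53%. Within 7 points of the median of this step's class: there lie eight of ten or more of its steps, and so much a next step of the class has to allow for; less far the more downhill that next step is. For steps of this kind the more reliable ωB97M-V/def2-TZVP puts the reaction energy about 8 kcal/mol lower than B3LYP-D3(BJ)/def2-SVP does, which would make it about -27 kcal/mol for this step. At ωB97M-V/def2-TZVP the median reaction energy for this step's class would be about -31 kcal/mol in place of -23.3 kcal/mol. At ωB97M-V/def2-TZVP the median reaction energy for the 1,3-dipolar cycloaddition of a nitrile sulfide to an alkene would be about -44 kcal/mol in place of -33.6 kcal/mol.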